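`COC(=O)[C:3]1=[C:8](C(F)F)[C@@H:9]2O[C@H:6]1[CH:4]=[CH:5]2`

A: Two bonds have to break, C9-C5 and C6-C4, and none forms as drawn: `COC(=O)[C:3]1=[C:8](C(F)F)[C@@H:9]2O[C@H:6]1[CH:4]=[CH:5]2>>COC(=O)[c:3]1[c:8](C(F)F)[cH:9]o[cH:6]1.[CH:5]#[CH:4]`.

B: What happens to the bonds that remain?

A: C9-C8 rises to a double bond, and C3-C6 rises to a double bond. C8-C3 drops to a single bond. C4-C5 rises to a triple bond and leaves as the small second product.

B: And what stays in place?

A: The five-membered ring of C3, C8, C9, the oxygen and C6 stays, with the ester group on C3 and the difluoromethyl group on C8.

B: Then give the step its class.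

A: The step drawn here, read from left to right, is a retro-Diels-Alder loss of an alkyne from a 7-oxanorbornadiene to a furan.

B: Where do the structures of the calculation come from?

A: The saddle point and the minima on both sides were optimised at B3LYP-D3(BJ)/def2-SVP, in the gas phase. Each of the other levels is a single point on those structures.

B: That leaves two open questions. How high is the saddle point, and how far does the number differ from level to level?

A: Unless something else is named, an energy here is an electronic energy at B3LYP-D3(BJ)/def2-SVP in the gas phase, and a barrier is counted from the reactant at its lowest located minimum. Reaching the saddle point costs a 36.9 kcal/mol barrier in electronic energy above the reactant at its lowest located minimum at B3LYP-D3(BJ)/def2-SVP in the gas phase.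

B: What does a single point at B3LYP/def2-SVP give?

A: That single point comes to a 37.4 kcal/mol barrier in electronic energy above the reactant at its lowest located minimum at B3LYP/def2-SVP//B3LYP-D3(BJ)/def2-SVP in the gas phase.

B: And the next single point?

A: There the saddle point stands at a 42.4 kcal/mol barrier in electronic energy above the reactant at its lowest located minimum at PBE0-D3(BJ)/def2-SVP//B3LYP-D3(BJ)/def2-SVP in the gas phase.

B: And PBE0-D3(BJ)/def2-TZVP?

A: The calculation has a 41.7 kcal/mol barrier in electronic energy above the reactant at its lowest located minimum at PBE0-D3(BJ)/def2-TZVP//B3LYP-D3(BJ)/def2-SVP in the gas phase.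

B: What about the two sides of the step, taken as separate molecules?

A: On the geometry's own level, the step has a reaction energy of 15.9 kcal/mol in electronic energy between the separate, relaxed molecules of the two sides at B3LYP-D3(BJ)/def2-SVP in the gas phase. The first single point has a reaction energy of 10.2 kcal/mol in electronic energy between the separate, relaxed molecules of the two sides at B3LYP/def2-SVP//B3LYP-D3(BJ)/def2-SVP in the gas phase. The second comes to a reaction energy of 24.9 kcal/mol in electronic energy between the separate, relaxed molecules of the two sides at PBE0-D3(BJ)/def2-SVP//B3LYP-D3(BJ)/def2-SVP in the gas phase. The third comes to a reaction energy of 21.6 kcal/mol in electronic energy between the separate, relaxed molecules of the two sides at PBE0-D3(BJ)/def2-TZVP//B3LYP-D3(BJ)/def2-SVP in the gas phase.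

B: Go back to the saddle point and take the levels in the same order. How far does each one differ from the level of the geometry?

A: Set against B3LYP-D3(BJ)/def2-SVP, B3LYP/def2-SVP//B3LYP-D3(BJ)/def2-SVP moves the barrier, counted from the reactant at its lowest located minimum, by 0.5 kcal/mol, which counts as about the same, both in electronic energy in the gas phase.

B: The next one?

A: Set against B3LYP-D3(BJ)/def2-SVP, PBE0-D3(BJ)/def2-SVP//B3LYP-D3(BJ)/def2-SVP raises the barrier, counted from the reactant at its lowest located minimum, by 5.5 kcal/mol, both in electronic energy in the gas phase.

B: And the last?

A: Set against B3LYP-D3(BJ)/def2-SVP, PBE0-D3(BJ)/def2-TZVP//B3LYP-D3(BJ)/def2-SVP raises the barrier, counted from the reactant at its lowest located minimum, by 4.7 kcal/mol, both in electronic energy in the gas phase.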